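`CC(C)Oc1ccc[c:1]([O:8][C:4](C)=[S:5])c1>>CC(C)Oc1ccc[c:1]([S:5][C:4](C)=[O:8])c1`

`CC(C)(C)c1ccc[c:1]([O:8][C:4](C)=[S:5])c1>>CC(C)(C)c1ccc[c:1]([S:5][C:4](C)=[O:8])c1`

Taken from left to right as drawn, each of the two reactions is a 1,3 shift of an aryl group from oxygen to sulfur in O-aryl thiono compounds.

One group is swapped between the two reactions: the isopropoxy member has an isopropoxy group on the ring, and the tert-butyl member has a tert-butyl group in that place. The isopropoxy group is bonded to the ring through its own oxygen atom, the tert-butyl group through its central carbon. On the left-hand side of each reaction the aryl ring is joined through C1 to O8, O8 is joined to C4, and C4 carries a methyl group and a double bond to S5. On the right-hand side the ring is joined through C1 to S5, S5 is joined to C4, and C4 carries that methyl group and a double bond to O8. In both members the right-hand side has the new bond C1-S5, and the bond C1-O8 is gone. O8-C4 rises to a double bond and C4-S5 drops to a single bond. The ring carbon that carries the changed group is neither one of the atoms whose bonds change nor next to one. The group stands meta to C1 on both sides of each reaction: a ring carbon bearing a hydrogen lies between C1 and the carbon that carries it.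

The four numbers rest on the structures optimised in the gas phase; the four reaction energies are electronic energies, computed at B3LYP-D3(BJ)/def2-SVP; both reaction energies are defined alike: the difference between the reactant and the product, each at its lowest located minimum, with the left-hand side subtracted; which member has the lower, that is the more negative, reaction energy is said only for differences above 1.0 kcal/mol.

The reaction energies in the gas phase are -12.1 kcal/mol (the isopropoxy member) and -11.0 kcal/mol (the tert-butyl member); the two differ by 1.1 kcal/mol, with the isopropoxy member the lower.

In a conductor-like polarizable continuum model of toluene the isopropoxy member shows a reaction energy of -12.0 kcal/mol, the tert-butyl member one of -11.1 kcal/mol: a difference of 0.9 kcal/mol, too close to call.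

On paper, the tert-butyl member's reaction forwards and the isopropoxy member's backwards add up to an exchange, whose energy is the tert-butyl member's reaction energy less the isopropoxy member's.

As the medium changes, the isopropoxy member's reaction energy shifts by +0.1 kcal/mol, the tert-butyl member's by -0.1 kcal/mol; the difference was +1.1 kcal/mol and becomes +0.9 kcal/mol: a change of 0.2 kcal/mol.

The count for this class covers 160 pairs built from 145 reactions: this change of medium shifts a reaction energy by 0.3 kcal/mol and the difference within a pair by 0.1 kcal/mol, median sizes; in eight pairs out of ten the difference changes by at most 0.3 kcal/mol; for the 60 pairs that can be ranked in the gas phase, the ranking in the conductor-like model of toluene is the same in 53, reversed in none and too close to call in 7; this pair was itself counted for the class.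

For one more pair from the class, the difference in the gas phase serves as the estimate in the conductor-like model of toluene, to within 0.3 kcal/mol eight times out of ten; the ranking is kept in 53 of 60 ranked pairs; one reaction energy alone shifts by 0.3 kcal/mol in the median, at least double the 0.1 kcal/mol of a difference; agreement between the two settings is counted; the accuracy of the continuum model is a separate matter.

For this pair the rule is off by 0.2 kcal/mol, a miss within the 0.3 kcal/mol that covers eight pairs in ten; in the gas phase the lower reaction energy belongs to the isopropoxy member; in the conductor-like model of toluene the call is too close.

How often such an estimate holds was counted on some computed cases of the class; for further cases it may hold less often.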